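`C[Si](C)(C)[C@@H:7]1[C:9](=O)[CH:3]=[C:5]1F`

Each of the five reactants is a ring of four carbons. C9 bears the ring carbonyl, C3 and C5 are joined by the ring double bond, and C7 carries a trimethylsilyl group and one hydrogen and is bonded to both C5 and C9. C3 bears a hydrogen, and C5 bears the group that varies. The fluoro member stands for all five in `C[Si](C)(C)[C@@H:7]1[C:9](=O)[CH:3]=[C:5]1F>>C[Si](C)(C)/[CH:7]=[C:5](\F)[CH:3]=[C:9]=O`. The C9-C7 bond breaks, and the ring opens into a chain that ends in a ketene at C9. C5-C7 rises to a double bond, C9-C3 rises to a double bond, and C3-C5 drops to a single bond. The trimethylsilyl group stays on C7, now a chain end, and the varied group stays on C5, now an inner carbon of the chain.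

The members differ only at that one place, and C5 is the ring neighbour of C7, next to the breaking bond. In turn they are the fluoro member `C[Si](C)(C)[C@@H:7]1[C:9](=O)[CH:3]=[C:5]1F`, the difluoromethyl member `C[Si](C)(C)[C@@H:7]1[C:9](=O)[CH:3]=[C:5]1C(F)F`, the methoxycarbonyl member `COC(=O)[C:5]1=[CH:3][C:9](=O)[C@H:7]1[Si](C)(C)C`, the bromo member `C[Si](C)(C)[C@H:7]1[C:9](=O)[CH:3]=[C:5]1Br` and the acetyl member `CC(=O)[C:5]1=[CH:3][C:9](=O)[C@@H:7]1[Si](C)(C)C`. As drawn they fall into three sets. A halogen stands directly on C5 in the fluoro and bromo members. A carbonyl carbon stands on C5 in the methoxycarbonyl and acetyl members. The difluoromethyl member has a carbon on C5 that bears two fluorines and a hydrogen.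

The forecaster reasoned that groups able to conjugate with the forming diene should help the transition state. The forecaster judged that the acetyl group would be the stronger acceptor, because the oxygen of the ester should dampen its carbonyl. The acetyl member was expected to have the lowest barrier, with the methoxycarbonyl member just above it. Bromine should give a moderate barrier, since it might accept some electron density and donate weakly as well. The difluoromethyl group should withdraw only inductively and could not conjugate, so it would offer little help and should sit higher. Fluorine on C5 was expected to be the worst case: its lone pairs should stabilize the localized alkene of the reactant, and its inductive pull should destabilize the central carbon of the forming chain, so this member would have the highest barrier.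

For every energy below, the level is ωB97M-V/def2-TZVP//B3LYP-D3(BJ)/def2-SVP in the gas phase and the energies are given in electronic energy, unless something else is named; a barrier is counted from the reactant at its lowest located minimum. As to the sequence of the barriers, the blind forecast that the barriers would rise in the order the acetyl member, the methoxycarbonyl member, the bromo member, the difluoromethyl member and the fluoro member does not hold: in rising order of the barrier in electronic energy above the reactant at its lowest located minimum at ωB97M-V/def2-TZVP//B3LYP-D3(BJ)/def2-SVP in the gas phase: the fluoro member, 24.0 kcal/mol; the bromo member, 26.3 kcal/mol; the methoxycarbonyl member, 27.5 kcal/mol, and the acetyl member, 28.2 kcal/mol, about the same; the difluoromethyl member, 29.3 kcal/mol. Between them lies a range of 5.3 kcal/mol between the lowest and the highest value of the barrier in electronic energy above the reactant at its lowest located minimum at ωB97M-V/def2-TZVP//B3LYP-D3(BJ)/def2-SVP in the gas phase in the series.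

The first quantity to set beside the barriers is the energy of the whole step. In rising order of the reaction energy in electronic energy between the separate, relaxed molecules of the two sides at ωB97M-V/def2-TZVP//B3LYP-D3(BJ)/def2-SVP in the gas phase: the methoxycarbonyl member, -4.1 kcal/mol, and the fluoro member, -3.8 kcal/mol, about the same; the bromo member, -1.6 kcal/mol, and the difluoromethyl member, -1.5 kcal/mol, about the same; the acetyl member, 0.0 kcal/mol. Does the reaction energy go along with the barrier here? Among the five members, in five of the seven pairs that differ in both, the lower barrier in electronic energy above the reactant at its lowest located minimum at ωB97M-V/def2-TZVP//B3LYP-D3(BJ)/def2-SVP in the gas phase goes with the lower reaction energy between the separate, relaxed molecules of the two sides, in the other two with the higher: the two do not go one way together; in two further pairs the barrier differs though the reaction energy does not.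

For the saddle points themselves, bond orders are Wiberg bond orders in the IAO basis and charges are IAO charges, at B3LYP-D3(BJ)/def2-SVP. Where does the saddle point lie between the two ends of the step? The transition state is central in all five members. For the two halogen members the optimised structures have a C9-C7 distance of 2.13 Å at the transition state of the fluoro member and a C9-C7 distance of 2.13 Å at the transition state of the bromo member. In the three members with a carbon of the group on C5 the saddle point has a C9-C7 distance of 2.10 Å at the transition state of the difluoromethyl member, a C9-C7 distance of 2.10 Å at the transition state of the methoxycarbonyl member and a C9-C7 distance of 2.10 Å at the transition state of the acetyl member. On C7, the carbon that carries the silicon group, the halogen members show a charge of -0.56 e on C7 at the transition state of the fluoro member and a charge of -0.52 e on C7 at the transition state of the bromo member. The other three show a charge of -0.50 e on C7 at the transition state of the difluoromethyl member, a charge of -0.49 e on C7 at the transition state of the methoxycarbonyl member and a charge of -0.48 e on C7 at the transition state of the acetyl member. Does the charge on C7 at the transition state go along with the barrier here? Among the five members, in every pair that differs in both, the lower barrier in electronic energy above the reactant at its lowest located minimum at ωB97M-V/def2-TZVP//B3LYP-D3(BJ)/def2-SVP in the gas phase goes with the more negative charge on C7 at the transition state; in three further pairs the barrier differs though that charge does not.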